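Put yourselves where the forecaster stood. It had the structures, the bonds that change, the level, the medium and the question in front of it, and it had no number from the calculation. You start where it started, with the drawing: `C[C:2]1=[CH:8][CH2:6][C:3](c2ncco2)=[CH:4][CH2:10]1>>C[c:2]1[cH:8][cH:6][c:3](-c2ncco2)[cH:4][cH:10]1.[H][H]`.

The step drawn here, read from left to right, is a loss of dihydrogen from a cyclohexa-1,4-diene to an arene.

What can you read off the drawing? The ring has six atoms. C6 and C10 stand opposite each other in it, and each carries two hydrogens, of which H6 on C6 and H10 on C10 are the ones that leave. The methyl group stands on C2 and the oxazolyl group on C3, so neither group stands on a carbon that gives up a hydrogen. The ring double bonds are drawn at C8-C2 and C4-C3. Which bonds must change? H6-C6 and C10-H10 break, and H6-H10 forms.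

What did the forecaster make of this? It reasoned that H6 and H10 would pass to each other in one concerted move and that the two ring double bonds would shift in that same move. The forecaster judged that the methyl and oxazolyl groups would trim the barrier by a small amount and leave its character alone. The forecaster thought that two carbon-hydrogen bonds, which it mistook for strong ones although they are doubly allylic and so weaker than most, had to stretch at once before the new bond and the ring were complete, and that this stretching would fix the height of the barrier. It expected the two breaking bonds to behave almost alike, so the transition state should be nearly symmetric. The forecaster reasoned that H6-C6 would stretch slightly beyond C10-H10 because the side with the oxazolyl group should develop its ring character more readily. The forecaster concluded that these stretches would make the transition state central.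

Now to the calculation, and first its convention: energies are given in electronic energy at PBE0-D3(BJ)/def2-SVP//B3LYP-D3(BJ)/def2-SVP in the gas phase, unless something else is named, and a barrier is counted from the minimum at the reactant end of the path. Where do the two ends of the path lie relative to each other? The calculation arrives at a reaction energy in electronic energy between the minima at the two ends of the path at PBE0-D3(BJ)/def2-SVP//B3LYP-D3(BJ)/def2-SVP in the gas phase that comes to 3.9 kcal/mol. And how high is the pass between them? The step has to clear a barrier of 47.4 kcal/mol in electronic energy above the minimum at the reactant end of the path at PBE0-D3(BJ)/def2-SVP//B3LYP-D3(BJ)/def2-SVP in the gas phase. The blind forecast of 42.0 kcal/mol for the barrier in electronic energy above the minimum at the reactant end of the path at PBE0-D3(BJ)/def2-SVP//B3LYP-D3(BJ)/def2-SVP in the gas phase lies 5.4 kcal/mol under the calculated value.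

Turn to the geometry, beginning at C6. The optimised structures give H6-C6 measuring 1.11 Å at the reactant end of the path, and next comes H6-C6 measuring 1.50 Å at the transition state. The forecast of 1.46 Å for H6-C6 is 0.04 Å shorter than the calculated value and counts as a hit.

What of the opposite side of the ring, at C10? There the path holds C10-H10 measuring 1.11 Å at the reactant end of the path, and next comes C10-H10 measuring 1.51 Å at the transition state. The forecast of 1.44 Å for C10-H10 is 0.07 Å shorter than the calculated value and counts as a hit.

And the distance between the two hydrogens? The new bond shows H6-H10 measuring 1.03 Å, and the path ends with H6-H10 measuring 0.76 Å at the product end of the path.

Next, the electrons. Bond orders are Wiberg bond orders in the IAO basis and charges are IAO charges, at B3LYP-D3(BJ)/def2-SVP. At the saddle point the three bonds around the moving hydrogens show H6-H10 with a bond order of 0.43 at the transition state, H6-C6 with a bond order of 0.46 and C10-H10 with a bond order of 0.45. Around C6 the ring has C6-C8 with a bond order of 1.20 and C6-C3 with a bond order of 1.15. Around C10 you find C2-C10 with a bond order of 1.16 and C10-C4 with a bond order of 1.21. The bonds drawn double in the reactant show C8-C2 with a bond order of 1.66 and C4-C3 with a bond order of 1.59.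

What about charge? On one moving hydrogen the path runs from 0.15 e on H6 at the reactant end of the path to 0.03 e on H6 at the transition state. On its partner it runs from 0.13 e on H10 at the reactant end of the path to 0.03 e on H10 at the transition state. The carbons that give up these hydrogens run from -0.24 e on C6 at the reactant end of the path to -0.14 e on C6 at the transition state, and from -0.24 e on C10 at the reactant end of the path to -0.16 e on C10 at the transition state.

So where on the path does the saddle point stand? H6-H10 has made 43% of its change in bond order. H6-C6 has made 50% of its change in bond order, and C10-H10 has made 51% of its change in bond order. C10-H10 and H6-C6 are about equally far along at the transition state. On average the three forming and breaking bonds stand at 48% of their change in bond order at the transition state. The blind forecast that the transition state would be central holds: this is a central transition state.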